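`COC(=O)[c:6]1[n:3][n:2][cH:10][n:4][n:1]1.COB(OC)[C:8]#[CH:9]`

What do you see on the atoms that will react? The ester group sits on C6 of the ring, and a lone hydrogen sits on C10. Both carbons have two ring nitrogens as neighbours: N1 and N3 at C6, N2 and N4 at C10. In the other partner the boron with its two methoxy groups sits on C8 of the triple bond, and a hydrogen sits on C9. Here is the whole step, with those labels on the atoms: `COC(=O)[c:6]1[n:3][n:2][cH:10][n:4][n:1]1.COB(OC)[C:8]#[CH:9]>>COB(OC)[C:8]1=[CH:9][C@@:6]2(C(=O)OC)[N:3]=[N:2][C@@H:10]1[N:4]=[N:1]2`.

As drawn, from left to right, this step is a Diels-Alder reaction of an azine with an alkyne.

Read the drawing and you can name the changes. Two bonds form, C6-C9 and C10-C8, and no bond is drawn as breaking. The triple bond C9-C8 drops to a double bond, while N3-N2 and N1-N4 each rise to a double bond. In the drawn product C6 and C10 are joined by three bridges: C9 and C8, N3 and N2, N1 and N4.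

Now, what would one expect from these structures alone? The forecaster reasoned, mistakenly, that the ester group would make C6 the more electrophilic end of the ring; as a π acceptor, the ester does that for the far carbon, C10. It reasoned, probably also mistakenly, that the boron group would leave C9 the more nucleophilic carbon of the alkyne; that group is a weak π acceptor and tends to make C9 the more electrophilic one. The forecaster concluded that C6 should pair with C9 and that C6-C9 should change before C10-C8. It pictured one single event with one transition state and no intermediate. The forecaster reasoned that an alkyne would be a poorer partner than a strained or electron-rich alkene, and that the boron group would do little to enrich the triple bond. The forecaster expected a central transition state, midway along the path.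

So walk along the path with me. Energies are given in electronic energy at B3LYP-D3(BJ)/def2-SVP in the gas phase and a barrier is counted from the complex of the two partners, unless something else is named. Bond orders are Wiberg bond orders in the IAO basis and charges are IAO charges. Put your eye on C6-C9 and C10-C8: once 1% of the stretch of the path in which the bonds change lies behind, the electronic energy at B3LYP-D3(BJ)/def2-SVP in the gas phase has come to 9.2 kcal/mol above the complex of the two partners; C6-C9 measures 2.59 Å (bond order 0.06), C10-C8 measures 2.73 Å (0.05).

Where does the transition state lie? The transition state lies at 44% of the stretch of the path in which the bonds change. The blind forecast that the transition state would be central does not hold: judged by how far the bond changes have come at the transition state, 32% on average (under 40% early, over 60% late), the transition state is early; the per cent of the stretch says where it lies on the way, which is another measure.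

How high does the path climb there? The calculation gives a 20.4 kcal/mol barrier above the complex of the two partners, in electronic energy at ωB97M-V/def2-TZVP//B3LYP-D3(BJ)/def2-SVP in the gas phase. Beside it stands a 19.1 kcal/mol barrier above the complex of the two partners, in electronic energy at B3LYP-D3(BJ)/def2-SVP in the gas phase. The blind forecast of 15.0 kcal/mol for the barrier in electronic energy above the complex of the two partners at B3LYP-D3(BJ)/def2-SVP in the gas phase lies 4.1 kcal/mol under the calculated value.

Do C6-C9 and C10-C8 change together or one after the other? The blind forecast that C6-C9 would change before C10-C8 along the path stays open: the calculation does not settle it.

And does the path run in one stage or in more? The forecast that the path would run in one stage holds: along the path the bonds change in one stage.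

Return now to C6-C9 and C10-C8: once 97% of the stretch of the path in which the bonds change lies behind, the electronic energy at B3LYP-D3(BJ)/def2-SVP in the gas phase has come to 19.2 kcal/mol below the complex of the two partners; C6-C9 measures 1.54 Å (bond order 0.98), C10-C8 measures 1.58 Å (0.93).

At 97% of that stretch the path is not yet at its end: the energy there lies 12.1 kcal/mol above the minimum at the product end of the path. The step has a -31.3 kcal/mol reaction energy between the minima at the two ends of the path, in electronic energy at B3LYP-D3(BJ)/def2-SVP in the gas phase.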